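`C[Si:2](C)(C)[C:1](c1cc(F)cc(F)c1)=[O:8]`

Two bonds carry this step, Si2-C1 and Si2-O8, and the structures show both: `C[Si:2](C)(C)[C:1](c1cc(F)cc(F)c1)=[O:8]>>C[Si:2](C)(C)[O:8][C:1]c1cc(F)cc(F)c1`. Read from left to right, Si2-C1 breaks and Si2-O8 forms. C1-O8, drawn double on the left, drops to a single bond. The step drawn here, read from left to right, is a 1,2-shift of silicon from carbon to oxygen in an acylsilane.

Take the bookkeeping atom by atom. Si2 carries three methyl groups on both sides, and its fourth neighbour changes from C1 to O8. O8 starts with C1 as its one neighbour and ends with two, C1 and Si2. C1 starts with three neighbours, Si2, O8 and a ring carbon, and ends with two, O8 and that ring carbon. The ring with its two fluorines comes through the step untouched.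

As someone who makes molecules, I want a few answers from this drawing. How high is the saddle point between these two structures? From what zero is that height counted? How far does the number move when the same structures go to other methods? And where does the step end up?

Before any number, the ground rules: unless something else is named, an energy here is an electronic energy at ωB97M-V/def2-TZVP on geometries from B3LYP-D3(BJ)/def2-SVP in the gas phase, and a barrier is counted from the reactant at its lowest located minimum. For the step as drawn, the calculation finds a 29.3 kcal/mol barrier in electronic energy above the reactant at its lowest located minimum at ωB97M-V/def2-TZVP//B3LYP-D3(BJ)/def2-SVP in the gas phase.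

Next, the zero. Only one molecule goes in, so there is no pair of partners to pull apart and no complex to count from. The path itself begins at a minimum, and that minimum is a starting point of its own. Counted that way, the step shows a 29.3 kcal/mol barrier in electronic energy above the minimum at the reactant end of the path at ωB97M-V/def2-TZVP//B3LYP-D3(BJ)/def2-SVP in the gas phase.

Now keep the structures and change the method. The barrier in electronic energy above the reactant at its lowest located minimum in the gas phase, always with the saddle point and the minima on both sides as optimised at B3LYP-D3(BJ)/def2-SVP, comes to 36.1 kcal/mol at B3LYP-D3(BJ)/def2-SVP, 31.9 kcal/mol at M06-2X/6-31G(d), 32.4 kcal/mol at ωB97X-D/def2-TZVP and 29.3 kcal/mol at ωB97M-V/def2-TZVP. Each swap can also be set against the method that produced the geometries. For the first swap, in electronic energy in the gas phase, the change from B3LYP-D3(BJ)/def2-SVP to M06-2X/6-31G(d)//B3LYP-D3(BJ)/def2-SVP lowers the barrier, counted from the reactant at its lowest located minimum, by 4.2 kcal/mol. For the second, in electronic energy in the gas phase, the change from B3LYP-D3(BJ)/def2-SVP to ωB97X-D/def2-TZVP//B3LYP-D3(BJ)/def2-SVP lowers the barrier, counted from the reactant at its lowest located minimum, by 3.7 kcal/mol.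

Last, where does the step lead? The step has a reaction energy of 28.3 kcal/mol in electronic energy between the minima at the two ends of the path at B3LYP-D3(BJ)/def2-SVP in the gas phase. It also has a reaction energy of 21.8 kcal/mol in electronic energy between the minima at the two ends of the path at ωB97M-V/def2-TZVP//B3LYP-D3(BJ)/def2-SVP in the gas phase.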